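`Cl[C:6]#[N+:5][O-:4].N#CCOC(=O)[CH:8]=[CH2:1]>>N#CCOC(=O)[C@H:8]1[O:4][N:5]=[C:6](Cl)[CH2:1]1`

`Cl[C:6]#[N+:5][O-:4].CC(C)OC(=O)[CH:8]=[CH2:1]>>CC(C)OC(=O)[C@H:8]1[O:4][N:5]=[C:6](Cl)[CH2:1]1`

The two reactions shown share their class: either one, taken from left to right as drawn, is a 1,3-dipolar cycloaddition of a nitrile oxide to an alkene.

Both reactions begin from one and the same molecule, the chlorinated nitrile oxide: C6 carries the chlorine and is triply bonded to N5, and N5, with a formal positive charge, carries O4, with a formal negative charge. On the left-hand side of the cyanomethyl member and of the isopropyl member, this molecule stands beside an acrylate ester, in which the terminal carbon C1 is double-bonded to C8 and C8 bears the ester group. The right-hand side of each is a single molecule with a ring of five atoms: C1, C6, N5, O4 and C8. It has two bonds that the left-hand side lacks, C6-C1 and O4-C8. C1-C8 drops to a single bond, the triple bond C6-N5 is now a double bond, and the formal charges on N5 and O4 are gone. The one changed group is the group on the single-bonded oxygen of the ester: cyanomethyl in the cyanomethyl member, isopropyl in the isopropyl member. On both sides it stands further off, on no atom whose bonds change and next to none, with that oxygen and the carbonyl carbon between it and C8.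

Gas phase and electronic energy are common to the four reaction energies; at neither level is a structure relaxed again: reactants and products stand as optimised at B3LYP-D3(BJ)/def2-SVP; reaction energies are ranked with their signs, the more negative being the lower, and not ranked at 1.0 kcal/mol or less apart; one definition serves both members: right-hand side less left-hand side, taken between the separate, relaxed molecules of the two sides.

For the reaction energy at B3LYP-D3(BJ)/def2-SVP the calculation returns -49.4 kcal/mol for the cyanomethyl member and -50.7 kcal/mol for the isopropyl member; the two differ by 1.3 kcal/mol, with the isopropyl member the lower.

At ωB97M-V/def2-TZVP the reaction energy of the cyanomethyl member is -56.9 kcal/mol and that of the isopropyl member -58.2 kcal/mol: the isopropyl member is lower in reaction energy by 1.3 kcal/mol.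

The difference, the isopropyl member's reaction energy less the cyanomethyl member's, is what a formal exchange would cost or give: the isopropyl member's reaction forwards together with the cyanomethyl member's backwards.

The step from B3LYP-D3(BJ)/def2-SVP to ωB97M-V/def2-TZVP changes the reaction energy of the cyanomethyl member by -7.5 kcal/mol and that of the isopropyl member by -7.5 kcal/mol; the difference is -1.3 kcal/mol both times: unchanged to the tenth.

Within the class (865 counted pairs from 961 reactions), a reaction energy shifts by 7.1 kcal/mol in the median, a difference by 0.5 kcal/mol (sizes only); eight in ten differences change by 1.1 kcal/mol at most; of 624 pairs with a lower member at B3LYP-D3(BJ)/def2-SVP, that member is still the lower at ωB97M-V/def2-TZVP in 542, the other one in none, and the call is too close in 82; this pair is part of that count.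

Given a further pair from this class, no correction is applied: the difference at B3LYP-D3(BJ)/def2-SVP is taken over at ωB97M-V/def2-TZVP, and eight times out of ten that misses by 1.1 kcal/mol or less; of the 624 ranked pairs the ranking survives in 542; for a single reaction energy the median shift is 7.1 kcal/mol, two times the difference's 0.5 kcal/mol or more; the accuracy of either level is not what these counts test.

The rule holds exactly here: the difference is the same to the tenth at both settings; the isopropyl member stays the lower member, at B3LYP-D3(BJ)/def2-SVP and at ωB97M-V/def2-TZVP.

How often such an estimate holds was counted on some computed cases of the class; for further cases it may hold less often.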